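How high is the barrier to turning this amide? Here is the molecule: `Clc1cccc(-c2c[cH:7][c:3]([C:4](=[O:1])[N:2]3[CH:5]4CCN(CC4)C[CH2:6]3)o2)c1`. The carbonyl carbon C4 is bonded to C3 of a furan ring, and that furan carries a chlorophenyl group at its far end. On its other side C4 is bonded to N2, a ring nitrogen of a bridged bicyclic diamine. N2 also holds two carbons, the bridgehead C5 and the methylene C6. The moving part is C4-N2, with the carbonyl and the bicyclic ring turning against each other. The step is a rotation about the bond from carbon to nitrogen in a tertiary amide. Before the numbers comes a forecast made from the drawing alone. Behind both energies and geometries stands the neural network potential OrbMol v2.

The forecaster took the arrangement before the turn as the lower rotamer, with the bulkier C5 on the side of O1 and away from the furan, so no strain there reduced the barrier. The electron-rich furan, lying almost in the carbonyl plane, seemed to donate into the carbonyl and compete with the nitrogen lone pair, weakening the partial double bond. The furan also kept its conjugation at the transition state, where the nitrogen had stopped donating, and this stabilised the saddle point. The isolated molecule offered its polar ground state no outside help, which brought the barrier further below that of a simple aliphatic amide. Some crowding between the ring substituents and the furan twisted the ground state a little and trimmed the barrier again, while the constrained ring let the nitrogen pyramidalise only within limits. Together these reasons gave the forecaster a figure for the barrier. With the lone pair decoupled and the nitrogen pyramidal at the saddle point, the forecaster also had the axis stretching almost to a single bond.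

Now for the calculation. Before the turn C5 stands on the side of O1, and after the turn C6 does. Gas-phase electronic energy is meant, measured from the starting minimum. The turn meets a 14.0 kcal/mol barrier. The path started from a single initial conformer. The guess for the barrier, 14.5 kcal/mol, lay 0.5 kcal/mol too high. The end minus the start comes to 0.2 kcal/mol, and the two count as level. The potential imitates ωB97M-V/def2-TZVPD.

On to the geometry. Before the turn C4-N2 is 1.36 Å, at the transition state 1.43 Å, after the turn 1.36 Å. For the axis at the transition state the guess stood at 1.44 Å, 0.01 Å too long. At the saddle point the sum of the three bond angles at N2 comes to about 335°; it is 360° before the turn and 358° after the turn. At the transition state C5 and C6 straddle the carbonyl plane and lean toward O1. The torsion O1-C4-N2-C6 moves from about 170° before the turn to 64° at the transition state and to about 0° after the turn. The torsion O1-C4-N2-C5 reads -65° in the transition state, against about -10° before the turn and about -160° after the turn. The group joined through C4-C3 turns as well. The tilt about C4-C3, counted from flat, reads about 0° in the transition structure, against about 30° before the turn and about 25° after the turn. C4-C3 runs from 1.49 Å through 1.47 Å at the saddle point to 1.49 Å. Just one of the two ways over the top was followed.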